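Both reactions start from the same diene, `[CH2:3]=[CH:5][C:2]1=[CH:9]CCC1`, whose reacting chain runs C3, C5, C2, C9. C3 is the bare methylene end of the vinyl group, while C2 and C9 lie in the five-membered ring. The partner is `[CH2:6]=[CH:1]C=O` in the formyl member and `[CH2:6]=[CH:1][N+](=O)[O-]` in the nitro member. In each partner C6 is a methylene end and C1 carries the group. That group is the one change, and it sits directly on an atom that gains a bond: C3-C6 and C9-C1 form, and the six reacting atoms close a ring.

What should the exchange of formyl for nitro do? The forecaster reasoned that the nitro group would be the stronger activator. It reasoned that the positive nitrogen and its two oxygens would drain electron density from C1 and C6 more effectively than a formyl group would. That drain should lower the acceptor orbital of the alkene further and polarize it more. The forecaster expected the nitro member to have the lower barrier, by a margin typical of these two groups.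

Unless something else is named, an energy here is an electronic energy at ωB97M-V/def2-TZVP on geometries from B3LYP-D3(BJ)/def2-SVP in the gas phase, and a barrier is counted from the separated molecules. The members are compared by their exo transition states, and the endo ones are left out. The blind forecast that the nitro member would have the lower barrier holds: the barrier in electronic energy above the separated molecules at ωB97M-V/def2-TZVP//B3LYP-D3(BJ)/def2-SVP in the gas phase for the nitro member, 13.4 kcal/mol, is lower than that for the formyl member, 16.8 kcal/mol. As for the size of the gap, the blind forecast of 3.0 kcal/mol for the gap by which the nitro member would lie below the other, both barriers taken in electronic energy above the separated molecules at ωB97M-V/def2-TZVP//B3LYP-D3(BJ)/def2-SVP in the gas phase, came out 0.4 kcal/mol too small, which counts as a hit.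

How does the comparison read from one member to the other? The barrier in electronic energy above the separated molecules at ωB97M-V/def2-TZVP//B3LYP-D3(BJ)/def2-SVP in the gas phase of the nitro member lies 3.4 kcal/mol below that of the formyl member.

What happens to the forming bonds at the transition state? The group stands on C1. The bond to ask about next is C9-C1. C9-C1 at the transition state of the nitro member, 2.50 Å, is shorter than that bond at the transition state of the formyl member, 2.57 Å. The other new bond, C3-C6, joins the two methylene ends. C3-C6 at the transition state of the formyl member, 2.06 Å, is shorter than that bond at the transition state of the nitro member, 2.11 Å.

Distance is one measure of a forming bond, and bond order is another. Bond orders are Wiberg bond orders in the IAO basis, at B3LYP-D3(BJ)/def2-SVP. How evenly do the two new bonds come on in each member? C3-C6 is further along than C9-C1 at the transition state of the formyl member, and at the transition state of the nitro member, C3-C6 is further along than C9-C1. The two members are about the same in the share of its change in bond order that C3-C6 has made and the share of its change in bond order that C9-C1 has made, all at the transition state.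

Where on the path does each transition state stand? The transition state is early in both members.

Where does the step end? In both products C5-C2 rises to a double bond, C3-C5, C2-C9 and C6-C1 drop to single bonds, and a new six-membered ring is fused to the five-membered one. The reaction energy in electronic energy between the separate, relaxed molecules of the two sides at ωB97M-V/def2-TZVP//B3LYP-D3(BJ)/def2-SVP in the gas phase for the formyl member, -43.2 kcal/mol, is higher than that for the nitro member, -50.4 kcal/mol.

What do the two barriers come to at the level of the geometries? The barrier in electronic energy above the separated molecules at B3LYP-D3(BJ)/def2-SVP in the gas phase for the nitro member, 5.3 kcal/mol, is lower than that for the formyl member, 9.2 kcal/mol.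

Does the C9-C1 distance at the transition state go along with the barrier in this pair?

In this pair the lower barrier in electronic energy above the separated molecules at ωB97M-V/def2-TZVP//B3LYP-D3(BJ)/def2-SVP in the gas phase goes with the shorter C9-C1 distance at the transition state.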